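One bond has to be made and one has to be broken in `C[C:4]([O:8][C@@H:5](c1cccc([N+](=O)[O-])c1)[CH:3]=[CH2:9])=[CH2:2]>>C[C:4](=[O:8])[CH2:2][CH2:9]/[CH:3]=[CH:5]/c1cccc([N+](=O)[O-])c1`: C2-C9 forms and O8-C5 breaks.

What else changes in the drawing? The reactant holds the chain C2, C4, O8, C5, C3, C9, with a double bond at each end. C4 carries the methyl group, and C5 carries the ring with the nitro group. On the product side, C4-O8 rises to a double bond and C5-C3 rises to a double bond. C2-C4 drops to a single bond, and so does C3-C9. The ether has become a ketone, with a carbon-carbon double bond at the far end of the new chain.

The step drawn here, read from left to right, is a Claisen-type [3,3]-sigmatropic rearrangement of an allyl vinyl or allyl aryl ether, sulfide or amine.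

Where do the structures come from? The saddle point and the minima on both sides were optimised at B3LYP-D3(BJ)/def2-SVP. At the saddle point the reacting atoms form a ring of six atoms, in the chair shape.

How high is the barrier on these structures, and what does each other level give for them? What follows is electronic energy at B3LYP-D3(BJ)/def2-SVP in the gas phase, with each barrier counted from the reactant at its lowest located minimum, wherever nothing else is named. The level of the structures themselves gives a 24.0 kcal/mol barrier in electronic energy above the reactant at its lowest located minimum at B3LYP-D3(BJ)/def2-SVP in the gas phase. A single point on the same structures brings a 22.1 kcal/mol barrier in electronic energy above the reactant at its lowest located minimum at B3LYP-D3(BJ)/6-31G(d)//B3LYP-D3(BJ)/def2-SVP in the gas phase. A second single point brings a 25.1 kcal/mol barrier in electronic energy above the reactant at its lowest located minimum at B3LYP/def2-SVP//B3LYP-D3(BJ)/def2-SVP in the gas phase. The third comes to a 23.2 kcal/mol barrier in electronic energy above the reactant at its lowest located minimum at B3LYP/6-31G(d)//B3LYP-D3(BJ)/def2-SVP in the gas phase. The fourth gives a 29.9 kcal/mol barrier in electronic energy above the reactant at its lowest located minimum at M06-2X/6-311+G(d,p)//B3LYP-D3(BJ)/def2-SVP in the gas phase.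

What about the far end of the step, where the ketone stands? In the same order of levels, the calculation has a -23.8 kcal/mol reaction energy in electronic energy between the reactant and the product, each at its lowest located minimum at B3LYP-D3(BJ)/def2-SVP in the gas phase. Next comes a -24.8 kcal/mol reaction energy in electronic energy between the reactant and the product, each at its lowest located minimum at B3LYP-D3(BJ)/6-31G(d)//B3LYP-D3(BJ)/def2-SVP in the gas phase. The following single point yields a -26.1 kcal/mol reaction energy in electronic energy between the reactant and the product, each at its lowest located minimum at B3LYP/def2-SVP//B3LYP-D3(BJ)/def2-SVP in the gas phase. After it stands a -27.1 kcal/mol reaction energy in electronic energy between the reactant and the product, each at its lowest located minimum at B3LYP/6-31G(d)//B3LYP-D3(BJ)/def2-SVP in the gas phase. The series closes with a -21.9 kcal/mol reaction energy in electronic energy between the reactant and the product, each at its lowest located minimum at M06-2X/6-311+G(d,p)//B3LYP-D3(BJ)/def2-SVP in the gas phase.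

How far, then, does each barrier stand from the one at the level of the structures? Taking the levels in the same order, from B3LYP-D3(BJ)/def2-SVP to B3LYP-D3(BJ)/6-31G(d)//B3LYP-D3(BJ)/def2-SVP the barrier, counted from the reactant at its lowest located minimum, falls by 1.9 kcal/mol; both barriers are in electronic energy in the gas phase. For the next level, from B3LYP-D3(BJ)/def2-SVP to B3LYP/def2-SVP//B3LYP-D3(BJ)/def2-SVP the barrier, counted from the reactant at its lowest located minimum, rises by 1.1 kcal/mol; both barriers are in electronic energy in the gas phase. The third comparison runs as follows: from B3LYP-D3(BJ)/def2-SVP to B3LYP/6-31G(d)//B3LYP-D3(BJ)/def2-SVP the barrier, counted from the reactant at its lowest located minimum, moves by 0.8 kcal/mol: the two values count as about the same; both barriers are in electronic energy in the gas phase. For the remaining level, from B3LYP-D3(BJ)/def2-SVP to M06-2X/6-311+G(d,p)//B3LYP-D3(BJ)/def2-SVP the barrier, counted from the reactant at its lowest located minimum, rises by 5.9 kcal/mol; both barriers are in electronic energy in the gas phase.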